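Start with what is drawn. The reactant `C=[C:2](C)[NH:3]/[C:1](C)=[N:9]/C` is an amidine: C1 carries a methyl group and sits between two nitrogens. N3 has one hydrogen and is bonded to C2, the inner carbon of an isopropenyl group, which bears a methyl group and a terminal methylene end. N9 is doubly bonded to C1 and carries a methyl group of its own. In the product `[H]/[N:3]=[C:1](\C)[N:9](C)[C:2](=C)C` the isopropenyl group has moved across. The bond N9-C2 forms. The bond C2-N3 breaks. The double bond changes sides as well: C1-N3 rises to a double bond. N9-C1 drops to a single bond. The hydrogen stays on N3 throughout. The reacting atoms C2, N3, C1 and N9 form a ring of four atoms at the transition state.

What would one make of this from the drawings alone? The forecaster reasoned that a four-centre shift of a trigonal carbon between two nitrogens should be costly, since the lone pair on N9 would have to attack an alkene carbon that it thought only weakly electrophilic. The forecaster argued that the alkene could take up some electron density during the transfer and that the amidine could spread the developing charge, so the cost should stay below that of a saturated alkyl shift. The forecaster judged the step to be close to thermoneutral, so it expected a transition state midway between the two ends. Both changing bonds go to the same carbon across a tight ring, so the two were expected to change together, and the path was expected to run without a plateau or a hidden intermediate.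

Now to the path itself, with two conventions set down: what follows is electronic energy at B3LYP-D3(BJ)/def2-SVP in the gas phase wherever nothing else is named, with each barrier counted from the minimum at the reactant end of the path. For the bonds, by bond order is meant the Wiberg bond order in the IAO basis, by charge the IAO charge.

The place to look at the start is the gap between N9 and C2, set against the bond that still ties C2 to N3: 1% into the stretch of the path in which the bonds change, the electronic energy at B3LYP-D3(BJ)/def2-SVP in the gas phase stands at 17.4 kcal/mol above the minimum at the reactant end of the path; N9-C2 is 2.36 Å long (bond order 0.02), C2-N3 is 1.44 Å long (1.00).

The next thing to watch is C2 caught between its two nitrogens, further into the stretch: 50% into that stretch the energy stands at 55.1 kcal/mol; N9-C2 is 1.81 Å long (bond order 0.44), C2-N3 is 1.64 Å long (0.77).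

Where is the top? In the calculation, the transition state lies at 57% of the stretch of the path in which the bonds change. On its position, the blind forecast that the transition state would be central holds: judged by how far the bond changes have come, the transition state is central.

How do the two bonds at C2 share out their change? The computed path says that N9-C2 reaches half of its change at 54% of the stretch of the path in which the bonds change, and that C2-N3 reaches half of its change at 59% of that stretch. Turning to the sequence: the blind forecast that the two bonds would change together along the path is left without a verdict here.

The forecast that the path would run in one stage holds: the path runs in one stage.

That leaves the height of the climb. At the saddle point the calculation finds a 58.0 kcal/mol barrier in electronic energy above the minimum at the reactant end of the path at B3LYP-D3(BJ)/def2-SVP in the gas phase. A single-point energy on the same geometries comes out as a 56.1 kcal/mol barrier in electronic energy above the minimum at the reactant end of the path at ωB97M-V/def2-TZVP//B3LYP-D3(BJ)/def2-SVP in the gas phase. As for the height, the blind forecast of 42.0 kcal/mol for the barrier in electronic energy above the minimum at the reactant end of the path at B3LYP-D3(BJ)/def2-SVP in the gas phase was 16.0 kcal/mol too low.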